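The one bond to be made in `Fc1cc(F)cc([C:7]#[N+:5][N-:4][C:8](c2ccccc2)=[O:3])c1>>Fc1cc(F)cc(-[c:7]2[o:3][c:8](-c3ccccc3)[n:4][n:5]2)c1` is C7-O3, and no bond has to be broken outright. As drawn, from left to right, this step is a ring closure of an N-acyl nitrile imine to a 1,3,4-oxadiazole. C7-N5 drops from a triple to a double bond, C8-O3 drops from a double to a single bond, and N4-C8 rises from a single to a double bond. The reactant holds an open chain of five atoms: C7, N5, N4, C8 and O3, in that order. C7 stands at one end of this chain, triple-bonded to N5, and carries a difluorophenyl group whose two fluorine atoms stand meta to C7 and meta to each other. N5 carries a formal positive charge and its neighbour N4 a formal negative charge, and the molecule as a whole is neutral. The two nitrogen atoms stay bonded to each other, and neither bears a substituent outside the chain. N4 is joined to C8 by a single bond. C8 is the carbon of a carbonyl group, double-bonded to O3 at the other end of the chain, and it also carries an unsubstituted phenyl group. C7 and O3, the two ends of the chain, have no bond to each other in the reactant. The product is a five-membered ring of C7, N5, N4, C8 and O3, closed by the new C7-O3 bond and drawn with no formal charges. O3 now bridges C7 and C8 as the ring oxygen, C7 still bears the difluorophenyl group, and C8 still bears the phenyl group. Electronic energies in the gas phase, barriers from the reactant at its lowest located minimum; both levels on geometries from B3LYP-D3(BJ)/def2-SVP. -3.3 kcal/mol: by so much this step's barrier moves from M06-2X/def2-TZVP, 8.2 kcal/mol, to ωB97M-V/def2-TZVP, 4.9 kcal/mol. Among the 49 steps of its class computed alike the median move is -3.3 kcal/mol; between -3.6 kcal/mol and -3.2 kcal/mol lie eight of ten: this step lies inside that span. What to allow for on a next step of this class computed alike: 0.3 kcal/mol around the barrier at M06-2X/def2-TZVP with the class's median added, as in eight of ten or more of these steps. For this step too the sum came within the allowance: 4.9 kcal/mol, 0.0 kcal/mol from its barrier at ωB97M-V/def2-TZVP; taken as it is, the barrier at M06-2X/def2-TZVP misses that at ωB97M-V/def2-TZVP by 3.3 kcal/mol; this step is one of the 49 steps counted.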